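Bonds to track in `FC(F)(F)[C@@H:6]1[CH:2]=[CH:3][O:1]1>>FC(F)(F)/[CH:6]=[CH:2]\[CH:3]=[O:1]`: O1-C6 has to break, and O1-C3, C2-C6 and C3-C2 each change order. As drawn, from left to right, this step is a four-electron ring opening of a 2H-oxete.

Start with the reactant. Its ring has four members: O1, C3, C2 and C6, in that sequence around the ring, with O1 closing it by its bonds to C3 and C6. C2 and C3 are the ring's two alkene carbons, joined by a double bond, and each bears one hydrogen. C3 is therefore an alkene carbon with oxygen on it. C6 is the one saturated ring carbon. It bears one hydrogen and the trifluoromethyl group, and with its four different neighbours it is a stereocentre, drawn as a single enantiomer. So the bond that has to go joins O1 to the carbon carrying the substituent. There is no other substituent on the ring.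

Now the changes, all in the same step. O1-C6 breaks, and the ring opens to a chain running C6, C2, C3, O1. O1-C3 rises to a double bond. C2-C6 rises to a double bond. C3-C2 drops to a single bond. No bond forms between atoms that were apart in the reactant, and no hydrogen changes its carbon. Both structures are neutral and hold the same atoms, so this is an isomerisation. The trifluoromethyl group stays on C6, and its own bonds are drawn alike on both sides.

The product, `[O:1]=[CH:3]/[CH:2]=[CH:6]\C(F)(F)F`, is an open-chain aldehyde: C3 now bears the carbonyl oxygen O1 and its hydrogen, and C6 is an alkene carbon, its stereocentre gone. As drawn, C3 and the trifluoromethyl group stand cis across the new alkene.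

On geometries from B3LYP-D3(BJ)/def2-SVP throughout: electronic energies in the gas phase, with barriers from the reactant at its lowest located minimum. -3.0 kcal/mol: by so much this step's barrier moves from M06-2X/def2-TZVP, 36.0 kcal/mol, to ωB97M-V/def2-TZVP, 33.0 kcal/mol. For that change the class's median is -2.7 kcal/mol over 206 steps computed alike; eight of ten lie between -3.1 kcal/mol and -2.3 kcal/mol; this step lies inside that span. Add the class's median to a barrier at M06-2X/def2-TZVP: in eight of ten or more of these steps the sum lay within 0.4 kcal/mol of the barrier at ωB97M-V/def2-TZVP; on a next step of the class allow for as much. Held against this step: the sum, 33.3 kcal/mol, lies 0.3 kcal/mol from the barrier at ωB97M-V/def2-TZVP, 33.0 kcal/mol: inside the allowance.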